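`[CH2:5]1[N:4]([C:2](=[O:3])[C:1](=O)[C:6](C)(C)CC)[C@@H:7](CC1)C(=O)SCCCc1cc2c(cc1)cccc2`

Start with the rings: a five-membered pyrrolidine ring holds N4, C5 and C7, and a naphthalene unit sits far away at the end of a propyl chain, tied through sulfur to the thioester on C7. `[CH2:5]1[N:4]([C:2](=[O:3])[C:1](=O)[C:6](C)(C)CC)[C@@H:7](CC1)C(=O)SCCCc1cc2c(cc1)cccc2` The moving part is C2-N4, where the amide carbon C2, bearing O3, meets the ring nitrogen. C1 is the ketone carbon beside C2, and the quaternary carbon C6 sits on it. No bond forms or breaks: this is a rotation around the carbon-nitrogen bond of a tertiary amide. Everything below hangs on that one bond. Behind both geometries and energies stands a neural network potential, OrbMol v2.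

Before any number came out, the forecaster read the start as the cis-like rotamer, with C5 beside O3 and C7, carrying the thioester, facing the ketone carbon C1, and the end as the usual trans-like arrangement, with those places swapped. The tertiary alkyl group on C1 looked less troublesome than it first seemed, because the keto-amide unit could twist about C1-C2 and carry it aside. The forecaster therefore judged the end slightly favoured, since C7 and its thioester escaped the ketone, though lost electrostatic contacts were taken to pay back part of that gain. The barrier was pitched below that of an ordinary tertiary amide, as the neighbouring ketone competed at C2 and made the charge-separated form costly, which weakened donation from nitrogen. Strain in the flat ground state, relieved on twisting, and the absence of any surroundings to stabilise the polar flat amide pushed the same way. At the saddle, the forecaster pictured donation from nitrogen lost, N4 turning pyramidal, and the axis stretching to a near single-bond length.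

Barriers count from the first minimum, as gas-phase electronic energy. The rotation costs a 20.6 kcal/mol barrier. The path began from a single starting conformer. The end lies 1.4 kcal/mol above the start. That leaves 19.2 kcal/mol for the reverse step.

Now the geometry. The side of O3 is held by C5 in the first minimum and by C7 in the second minimum. In the first minimum the dihedral angle O3-C2-N4-C5 is about 0°, at the transition state 73°, in the second minimum about 175°. The torsion angle O3-C2-N4-C7 moves from about -175° in the first minimum to -53° at the saddle and to about 5° in the second minimum. At the saddle point C5 and C7 straddle the carbonyl plane and lean toward O3. C2-N4 moves from 1.35 Å through 1.43 Å at the transition state to 1.35 Å. The angle sum at N4 is 360° in the first minimum, about 335° at the saddle point and 359° in the second minimum. C2-O3 comes to 1.20 Å at the saddle point, against 1.22 Å in the first minimum and 1.22 Å in the second minimum. C2-C1 passes from 1.54 Å through 1.53 Å in the transition state to 1.53 Å. C1-C2 turns as well on the way: in the first minimum the departure from flat about C1-C2 is about 40°, at the saddle point about 75°, in the second minimum about 60°.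

Two caveats go in my margin here. The potential approximates ωB97M-V with def2-TZVPD. Then comes the second one. Just one of the two ways over the top was computed.

Now the scorecard. The forecast of 14.5 kcal/mol for the barrier was 6.1 kcal/mol too low. The forecast of -1.0 kcal/mol for the end minus the start came out 2.4 kcal/mol too low. For the axis at the saddle point the forecast stood at 1.45 Å, 0.02 Å too long.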